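`COc1cccc([C:7]2=[C:3](C#N)[C@H:5]3O[C@@H:1]2[CH:8]=[CH:4]3)c1`

In the bicycle as drawn, C7 bears a methoxyphenyl group and C3 a cyano group, and these two carbons share a double bond. C1 stands next to C7 and C5 next to C3. C1 and C5 are the bridgeheads: each carries one hydrogen, and the ring oxygen links them. C8 and C4 make up the second bridge, a two-carbon unit with a double bond and no substituent. The step reads `COc1cccc([C:7]2=[C:3](C#N)[C@H:5]3O[C@@H:1]2[CH:8]=[CH:4]3)c1>>COc1cccc(-[c:7]2[c:3](C#N)[cH:5]o[cH:1]2)c1.[CH:4]#[CH:8]`. The step drawn here, read from left to right, is a retro-Diels-Alder loss of an alkyne from a 7-oxanorbornadiene to a furan. C5-C4 and C1-C8 break, so C8 and C4 leave as the alkyne. C7, C3, C5, C1 and the oxygen stay behind as the five-membered furan ring, which keeps both substituents.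

The forecaster reasoned that an unactivated alkyne should leave only under real heating. The forecaster expected the new furan ring and the opening of the bicycle to outweigh the cost of making the alkyne. It reasoned that conjugation of the two substituents with the furan would help a little. The step should then run downhill in electronic energy.

What follows is electronic energy at ωB97M-V/def2-TZVP on geometries from B3LYP-D3(BJ)/def2-SVP in the gas phase wherever nothing else is named, with each barrier counted from the reactant at its lowest located minimum. The calculation finds a barrier of 43.6 kcal/mol in electronic energy above the reactant at its lowest located minimum at ωB97M-V/def2-TZVP//B3LYP-D3(BJ)/def2-SVP in the gas phase. The blind forecast of 32.0 kcal/mol for the barrier in electronic energy above the reactant at its lowest located minimum at ωB97M-V/def2-TZVP//B3LYP-D3(BJ)/def2-SVP in the gas phase was 11.6 kcal/mol too low.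

The same saddle point can be quoted in other kinds of energy. With zero-point energy included, the count stands at a barrier of 40.2 kcal/mol in electronic energy with zero-point energy above the reactant at its lowest located minimum at ωB97M-V/def2-TZVP//B3LYP-D3(BJ)/def2-SVP in the gas phase. The enthalpy of activation is the enthalpy difference between the saddle point and the reactant. For this step the enthalpy count comes to a barrier of 40.8 kcal/mol in enthalpy above the reactant at its lowest located minimum at ωB97M-V/def2-TZVP//B3LYP-D3(BJ)/def2-SVP in the gas phase. Free energy in the harmonic treatment yields a barrier of 39.6 kcal/mol in free energy (harmonic, 1 atm) above the reactant at its lowest located minimum at ωB97M-V/def2-TZVP//B3LYP-D3(BJ)/def2-SVP in the gas phase. With the low modes treated after Grimme, the figure is a barrier of 39.7 kcal/mol in free energy (low modes after Grimme, 1 atm) above the reactant at its lowest located minimum at ωB97M-V/def2-TZVP//B3LYP-D3(BJ)/def2-SVP in the gas phase. The other standard state appears in two further figures: a barrier of 39.6 kcal/mol in free energy (harmonic, 1 M) above the reactant at its lowest located minimum at ωB97M-V/def2-TZVP//B3LYP-D3(BJ)/def2-SVP in the gas phase, and a barrier of 39.7 kcal/mol in free energy (low modes after Grimme, 1 M) above the reactant at its lowest located minimum at ωB97M-V/def2-TZVP//B3LYP-D3(BJ)/def2-SVP in the gas phase.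

The count also has a second starting point, and from there the step shows a barrier of 43.6 kcal/mol in electronic energy above the minimum at the reactant end of the path at ωB97M-V/def2-TZVP//B3LYP-D3(BJ)/def2-SVP in the gas phase.

What remains is where the step leads. The path ends show a reaction energy in electronic energy between the minima at the two ends of the path at B3LYP-D3(BJ)/def2-SVP in the gas phase that comes to 14.9 kcal/mol. They also show a reaction energy in electronic energy between the minima at the two ends of the path at ωB97M-V/def2-TZVP//B3LYP-D3(BJ)/def2-SVP in the gas phase that comes to 15.6 kcal/mol. The products stand at a reaction energy in electronic energy between the separate, relaxed molecules of the two sides at ωB97M-V/def2-TZVP//B3LYP-D3(BJ)/def2-SVP in the gas phase that comes to 19.8 kcal/mol. The blind forecast of -10.0 kcal/mol for the reaction energy in electronic energy between the separate, relaxed molecules of the two sides at ωB97M-V/def2-TZVP//B3LYP-D3(BJ)/def2-SVP in the gas phase was 29.8 kcal/mol too low.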